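Which bonds have to be broken and made in `CC(C)(C)[C@@H:7]1[CH:4]=[CH:1][CH2:3][N:2]=[N:8]1>>CC(C)(C)/[CH:7]=[CH:4]/[CH:1]=[CH2:3].[N:2]#[N:8]`, starting with C7-N8 and C3-N2?

As drawn, from left to right, this step is a retro-Diels-Alder loss of dinitrogen from a 3,6-dihydropyridazine to a diene.

Let us go through it atom by atom. The reactant is a six-membered ring, and its atoms run C7, C4, C1, C3, N2, N8 and back to C7. It holds two double bonds, one between C4 and C1 and one between N2 and N8. Two bonds break, C7-N8 and C3-N2, and the two nitrogen atoms leave as one molecule of dinitrogen, in which N2-N8 rises to a triple bond. The four carbons stay joined as an open chain. In that chain, C7-C4 rises to a double bond, C1-C3 rises to a double bond, and C4-C1 drops to a single bond.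

Now look at what the reacting atoms carry. C7 bears a tert-butyl group and one hydrogen, and it is the stereocentre of the reactant. C3 is a methylene group, and it becomes the methylene end of the diene. C4 and C1 carry one hydrogen each. The diene is drawn with its C7-C4 double bond trans, the tert-butyl group and C1 on opposite sides.

The structures are the gas-phase ones throughout, and a solvent model is laid on them in single-point calculations; as its zero a barrier has the reactant at its lowest located minimum; the level is B3LYP-D3(BJ)/def2-SVP throughout, and the kind of energy is electronic. For this step a barrier of 10.7 kcal/mol in a conductor-like polarizable continuum model of acetonitrile stands beside one of 11.2 kcal/mol in the SMD (solvation model based on density) continuum model of acetonitrile, a shift of +0.5 kcal/mol with the change of model. Among the steps counted for the class, 345 in all, the shifts centre on a median of +0.7 kcal/mol, with eight of ten inside +0.5 kcal/mol to +0.9 kcal/mol; this step is one of the counted; it lies at the lower edge of that span. Should a further step of the class come up, add 0.7 kcal/mol to the value in the conductor-like model of acetonitrile, and the result estimates that step's barrier in the SMD model of acetonitrile, in most cases within 0.2 kcal/mol (so far does the span reach from its median); the margin speaks of the shift alone and leaves open whether either model is right. Carried out on this step, the rule gives 10.7 kcal/mol plus 0.7 kcal/mol, that is 11.4 kcal/mol; the calculation in the SMD model of acetonitrile gives 11.2 kcal/mol, a distance of 0.2 kcal/mol, inside the margin; had nothing been added, 0.5 kcal/mol would lie between the two.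

How often such an estimate holds was counted on some computed cases of the class; for further cases it may hold less often.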